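`C[C:10]([CH3:8])=[C:5](C)[CH-:7][N+:3]#[C:2]c1ccccc1`

"What barrier does this step have, and how far does that number differ from one level of theory to another?"

Start with the structures. The bond to make is H8-C2 and the bond to break is H8-C8, both in this reaction: `C[C:10]([CH3:8])=[C:5](C)[CH-:7][N+:3]#[C:2]c1ccccc1>>C[C:10](=[CH2:8])/[C:5](C)=[CH:7]\[N:3]=[CH:2]\c1ccccc1`. Read the left side from C8. It is a methyl carbon on C10, and it carries H8. C10 is double-bonded to C5, which bears a methyl group and is joined to C7, the carbon with the negative formal charge. C7 is bonded to N3, the atom with the positive formal charge, and N3 is triple-bonded to C2, which bears the phenyl ring. On the right side, the former H8 sits on C2, C8-C10 rises to a double bond, C10-C5 drops to a single bond, C5-C7 rises to a double bond and N3-C2 drops to a double bond.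

As drawn, from left to right, this step is a [1,6] shift of hydrogen from a methyl group, cis to the dipole on the far carbon of the vinyl group, to the nitrile carbon of a C-vinyl nitrile ylide, giving a 2-azatriene.

The saddle point and the minima on both sides were optimised at B3LYP-D3(BJ)/def2-SVP, the geometry's own level, and each further level here is a single point on those geometries. How high is the barrier at the geometry's own level? What shift comes with each of the others, and in which direction?

Unless something else is named, barriers are counted from the reactant at its lowest located minimum and given in electronic energy, in the gas phase, at B3LYP-D3(BJ)/def2-SVP. For the step as drawn, the calculation gives an 11.5 kcal/mol barrier at B3LYP-D3(BJ)/def2-SVP in the gas phase, in electronic energy, above the reactant at its lowest located minimum. Between its two ends lies a -25.5 kcal/mol reaction energy at B3LYP-D3(BJ)/def2-SVP in the gas phase, in electronic energy, between the reactant and the product, each at its lowest located minimum.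

Begin the other levels with B3LYP/6-31G(d): what stands there for this saddle point? Here the step has a 13.2 kcal/mol barrier at B3LYP/6-31G(d)//B3LYP-D3(BJ)/def2-SVP in the gas phase, in electronic energy, above the reactant at its lowest located minimum. End to end, it carries a -26.2 kcal/mol reaction energy at B3LYP/6-31G(d)//B3LYP-D3(BJ)/def2-SVP in the gas phase, in electronic energy, between the reactant and the product, each at its lowest located minimum. Going from B3LYP-D3(BJ)/def2-SVP to B3LYP/6-31G(d)//B3LYP-D3(BJ)/def2-SVP, in electronic energy in the gas phase, raises the barrier, counted from the reactant at its lowest located minimum, by 1.7 kcal/mol.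

Next come PBE0-D3(BJ)/def2-SVP and PBE0-D3(BJ)/def2-TZVP, one basis set after the other. With the first of the pair, the step has a 10.2 kcal/mol barrier at PBE0-D3(BJ)/def2-SVP//B3LYP-D3(BJ)/def2-SVP in the gas phase, in electronic energy, above the reactant at its lowest located minimum. End to end, that comes with a -25.0 kcal/mol reaction energy at PBE0-D3(BJ)/def2-SVP//B3LYP-D3(BJ)/def2-SVP in the gas phase, in electronic energy, between the reactant and the product, each at its lowest located minimum. Going from B3LYP-D3(BJ)/def2-SVP to PBE0-D3(BJ)/def2-SVP//B3LYP-D3(BJ)/def2-SVP, in electronic energy in the gas phase, lowers the barrier, counted from the reactant at its lowest located minimum, by 1.3 kcal/mol. The second of the pair gives an 11.2 kcal/mol barrier at PBE0-D3(BJ)/def2-TZVP//B3LYP-D3(BJ)/def2-SVP in the gas phase, in electronic energy, above the reactant at its lowest located minimum. Across the step it gives a -25.9 kcal/mol reaction energy at PBE0-D3(BJ)/def2-TZVP//B3LYP-D3(BJ)/def2-SVP in the gas phase, in electronic energy, between the reactant and the product, each at its lowest located minimum. Going from B3LYP-D3(BJ)/def2-SVP to PBE0-D3(BJ)/def2-TZVP//B3LYP-D3(BJ)/def2-SVP, in electronic energy in the gas phase, moves the barrier, counted from the reactant at its lowest located minimum, by 0.3 kcal/mol: the two values count as about the same.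

What about ωB97X-D/def2-SVP? The answer for the saddle point is a 12.3 kcal/mol barrier at ωB97X-D/def2-SVP//B3LYP-D3(BJ)/def2-SVP in the gas phase, in electronic energy, above the reactant at its lowest located minimum. For the two ends it is a -25.9 kcal/mol reaction energy at ωB97X-D/def2-SVP//B3LYP-D3(BJ)/def2-SVP in the gas phase, in electronic energy, between the reactant and the product, each at its lowest located minimum. Going from B3LYP-D3(BJ)/def2-SVP to ωB97X-D/def2-SVP//B3LYP-D3(BJ)/def2-SVP, in electronic energy in the gas phase, moves the barrier, counted from the reactant at its lowest located minimum, by 0.8 kcal/mol: the two values count as about the same.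

That leaves M06-2X/def2-TZVP. For this step the calculation returns a 15.6 kcal/mol barrier at M06-2X/def2-TZVP//B3LYP-D3(BJ)/def2-SVP in the gas phase, in electronic energy, above the reactant at its lowest located minimum. Beside it stands a -27.7 kcal/mol reaction energy at M06-2X/def2-TZVP//B3LYP-D3(BJ)/def2-SVP in the gas phase, in electronic energy, between the reactant and the product, each at its lowest located minimum. Going from B3LYP-D3(BJ)/def2-SVP to M06-2X/def2-TZVP//B3LYP-D3(BJ)/def2-SVP, in electronic energy in the gas phase, raises the barrier, counted from the reactant at its lowest located minimum, by 4.1 kcal/mol.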